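A: On seeing the structures, the forecaster thought of a shift of the carbamoyl group. Here is the reaction as drawn: `C/[CH:2]=[C:9](/O)[NH:6][C:3](N)=O>>[H]/[N:6]=[C:9](\O)[CH:2](C)[C:3](N)=O`.

B: What can be read off without any reasoning?

A: In the reactant `C/[CH:2]=[C:9](/O)[NH:6][C:3](N)=O`, C3 is bonded to N6. In the product `[H]/[N:6]=[C:9](\O)[CH:2](C)[C:3](N)=O`, C3 is bonded to C2. So C3-C2 forms and N6-C3 breaks. N6-C9 rises to a double bond, and C9-C2 drops to a single bond. The reacting atoms C3, N6, C9 and C2 make a ring of four atoms at the transition state.

B: How did the forecaster get from there to a barrier?

A: The forecaster argued that a four-membered arrangement would be costly for such a shift. It reasoned that C2 should be nucleophilic and C3 electrophilic, which would help. It also reasoned that the delocalisation of the nitrogen lone pair into the carbamoyl group would be given up as N6-C3 stretches. The forecaster held that the amino group on C3 would make that carbon a poorer electrophile. The barrier was expected to be high on these counts.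

B: And the look of the transition state?

A: The forecaster judged both sides to be tautomers of like standing and expected a small energy change. It concluded that the transition state would be central. The forecaster pictured C3 held partly by both partners, with C3-C2 expected to be the longer contact. It reasoned that N6-C3 should be the shorter one, since it thought that bond shorter to begin with.

B: Geometry, then. What does the saddle point look like?

A: The calculation gives C3-C2 at 2.06 Å and N6-C3 at 1.60 Å at the transition state.

B: Bond orders need a definition.

A: Yes: the charges are IAO charges and the bond orders are of Wiberg's kind, in the IAO basis, at B3LYP-D3(BJ)/def2-SVP on the data set's geometries. With that, the calculation gives a bond order of 0.42 for C3-C2 at the transition state and a bond order of 0.71 for N6-C3. The two bonds that only change order show a bond order of 1.49 for N6-C9 and a bond order of 1.17 for C9-C2.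

B: How far has each come?

A: As shares of the change: C3-C2 has made 44% of its change in bond order, and N6-C3 has made 34% of its change in bond order. On the average, the two forming and breaking bonds have made 39% of their change in bond order on average.

B: Now the energies. What is the convention?

A: It is this: unless something else is named, an energy here is an electronic energy at B3LYP-D3/TZVP in the gas phase, and a barrier is counted from the reactant as the data set optimised it on its own. The energies are the RGD1 data set's own, at B3LYP-D3/TZVP; the set assigned the saddle point to this reaction with a trained classifier and reports no path followed from it at a DFT level; bond orders and charges are ours, at B3LYP-D3(BJ)/def2-SVP on the data set's geometries.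

B: How high is the climb?

A: The calculation gives a barrier of 59.5 kcal/mol in electronic energy at B3LYP-D3/TZVP in the gas phase (above the reactant as the data set optimised it on its own).

B: And the balance between the two sides?

A: The calculation gives a reaction energy of -5.8 kcal/mol in electronic energy at B3LYP-D3/TZVP in the gas phase (between the molecules of the two sides, each as the data set optimised it on its own). For the way back it gives a reverse barrier of 65.3 kcal/mol in electronic energy at B3LYP-D3/TZVP in the gas phase (above the product as the data set optimised it on its own).

B: Take the guesses one by one. The barrier?

A: On the barrier, the blind forecast of 42.0 kcal/mol for the barrier in electronic energy at B3LYP-D3/TZVP in the gas phase (above the reactant as the data set optimised it on its own) came out 17.5 kcal/mol too low.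

B: The place of the transition state?

A: On that, the blind forecast that the transition state would be central does not hold: the saddle point is early.

B: The forming bond?

A: For its length, the blind forecast of 2.10 Å for C3-C2 at the transition state came out 0.04 Å too long, which counts as a hit.

B: And the breaking bond?

A: For that length, the forecast of 1.85 Å for N6-C3 came out 0.25 Å too long.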